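`CC[c:7]1o[cH:8][cH:4][cH:9]1.C/[CH:2]=[CH:5]/C=O`

Two new bonds have to be made here, C7-C2 and C8-C5, and no bond of the drawn structures is broken outright. The furan `CC[c:7]1o[cH:8][cH:4][cH:9]1` offers C7, which carries the ethyl group, and C8, the unsubstituted carbon on the other side of the ring oxygen. The enal `C/[CH:2]=[CH:5]/C=O` offers C2, which carries the methyl group, and C5, which carries the aldehyde group. As the two ends join, C7-C9 drops to a single bond, C4-C8 drops to a single bond, and C2-C5 drops to a single bond, while C9-C4 rises to a double bond. The product `CC[C@:7]12[CH:9]=[CH:4][C@H:8](O1)[C@@H:5](C=O)[C@@H:2]2C` is an oxygen-bridged bicycle that keeps the aldehyde on C5 and the methyl group on C2.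

At the saddle point the reacting atoms form a ring of six, the approach is endo, and the enal is s-cis. The saddle point and the minima on both sides were optimised at B3LYP-D3(BJ)/def2-SVP in the gas phase; each of the other levels is a single point on those structures.

What does a chemist who takes a barrier for this step from a paper need to ask? How much does the number depend on the level named beside it? Which way does each change of level move it?

A word on conventions: barriers are counted from the separated molecules; unless something else is named they are given in electronic energy, in the gas phase, at B3LYP-D3(BJ)/def2-SVP.

The shifts come before the barriers themselves. With the basis set exchanged, set against B3LYP-D3(BJ)/def2-SVP, B3LYP-D3(BJ)/def2-TZVP//B3LYP-D3(BJ)/def2-SVP raises the barrier, counted from the separated molecules, by 4.5 kcal/mol, both in electronic energy in the gas phase. Turning to the next method in line, set against B3LYP-D3(BJ)/def2-SVP, M06-2X/6-31G(d)//B3LYP-D3(BJ)/def2-SVP moves the barrier, counted from the separated molecules, by 0.2 kcal/mol, which counts as about the same, both in electronic energy in the gas phase. For the third family, set against B3LYP-D3(BJ)/def2-SVP, PBE0-D3(BJ)/def2-SVP//B3LYP-D3(BJ)/def2-SVP lowers the barrier, counted from the separated molecules, by 3.3 kcal/mol, both in electronic energy in the gas phase. Finally, set against B3LYP-D3(BJ)/def2-SVP, PBE0-D3(BJ)/def2-TZVP//B3LYP-D3(BJ)/def2-SVP moves the barrier, counted from the separated molecules, by 0.3 kcal/mol, which counts as about the same, both in electronic energy in the gas phase.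

Now the heights in the same order. The starting value is a barrier in electronic energy above the separated molecules at B3LYP-D3(BJ)/def2-SVP in the gas phase that comes to 17.6 kcal/mol. Next in line stands a barrier in electronic energy above the separated molecules at B3LYP-D3(BJ)/def2-TZVP//B3LYP-D3(BJ)/def2-SVP in the gas phase that comes to 22.1 kcal/mol. The calculation then gives a barrier in electronic energy above the separated molecules at M06-2X/6-31G(d)//B3LYP-D3(BJ)/def2-SVP in the gas phase that comes to 17.7 kcal/mol. After that comes a barrier in electronic energy above the separated molecules at PBE0-D3(BJ)/def2-SVP//B3LYP-D3(BJ)/def2-SVP in the gas phase that comes to 14.3 kcal/mol. The series closes with a barrier in electronic energy above the separated molecules at PBE0-D3(BJ)/def2-TZVP//B3LYP-D3(BJ)/def2-SVP in the gas phase that comes to 17.8 kcal/mol.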